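Which bonds are made and broken in `CCC(CC)[S@@H+:7][Si-:5](C)C>>CCC(CC)[S:7][SiH:5](C)C`, and how far is the barrier of this step corrected? The step drawn here, read from left to right, is a shift of a hydrogen from sulfur to silicon in the Lewis adduct of a silylene with a single thiol molecule, the second half of the insertion into the S-H bond, computed in the gas phase. Two bonds are at stake: Si5-H7 has to be made and S7-H7 has to be broken. In the reactant, S7 carries a formal positive charge and bears H7, Si5 and a carbon that holds two ethyl groups. Si5, its direct neighbour, carries a formal negative charge and, beside S7, two methyl groups, with no hydrogen on it. H7 is the atom that changes partner, and its new partner is the atom next to its old one. The product is neutral, with both formal charges gone: the new Si5-H7 bond puts the hydrogen on silicon, and S7 now bears Si5 and the carbon with the two ethyl groups, with no hydrogen. The class here is one where one molecule passes through the saddle point; the barriers stand above the reactant at its lowest located minimum, and B3LYP-D3(BJ)/def2-SVP supplied energies, geometries and harmonic frequencies, for an ideal gas at 298.15 K and 1 atm. To the electronic barrier are added the changes in zero-point energy and thermal enthalpy and the entropy term, which is minus the temperature times the change in entropy. A barrier of 8.5 kcal/mol in free energy stands beside this step's electronic barrier of 10.2 kcal/mol: the correction is -1.7 kcal/mol. Four in five corrections among 141 counted steps of this class fall between -2.8 kcal/mol and -1.7 kcal/mol; the median is -2.2 kcal/mol; the step told here lies at the upper end of that range. The class's lesson for a further step: electronic barrier less 2.2 kcal/mol for the barrier in free energy; a margin of 0.6 kcal/mol covered at least four in five counted steps. The rule's answer for this step is 8.0 kcal/mol, the calculated barrier 8.5 kcal/mol; they part by 0.5 kcal/mol: inside the margin.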